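I start with what is drawn. The reactant is `C/[CH:1]=[CH:3]/[N:9]=[C:8](/N)O`. C1 carries a methyl group and a hydrogen, and it is double-bonded to C3. C3 is bonded to N9. N9 is double-bonded to C8. C8 carries an amino group and a hydroxyl group. That makes a chain of four reacting atoms, C1, C3, N9, C8, with C1 and C8 as its ends.

Now the product, `C[CH:1]1[C:8](N)(O)[N:9]=[CH:3]1`. C8 is joined to C1, so a ring has closed. C8-C1 forms. C3-C1 drops to a single bond. C3-N9 rises to a double bond. C8-N9 drops to a single bond. The methyl group stays on C1; the amino and hydroxyl groups stay on C8. At the saddle point the reacting atoms form a ring of four atoms.

I need an energy now, and I fix the convention before any number: barriers are counted from the minimum at the reactant end of the path; unless something else is named they are given in electronic energy, in the gas phase, at B3LYP-D3(BJ)/def2-SVP. The saddle point and the minima on both sides were optimised at that level. Every other level is a single point on those structures.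

What is open? How does the barrier move when I change the level? What does the dispersion term alone do to it?

I take the dispersion term as my opening move. The calculation gives that at B3LYP-D3(BJ)/def2-SVP, in electronic energy, the D3(BJ) dispersion term moves the barrier, counted from the minimum at the reactant end of the path, by 0.5 kcal/mol, which counts as about the same.

Next I change both method and basis set. The calculation gives that in electronic energy in the gas phase, the change from B3LYP-D3(BJ)/def2-SVP to M06-2X/def2-TZVP//B3LYP-D3(BJ)/def2-SVP moves the barrier, counted from the minimum at the reactant end of the path, by 0.4 kcal/mol, which counts as about the same.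

Then the remaining level. The calculation gives that in electronic energy in the gas phase, the change from B3LYP-D3(BJ)/def2-SVP to ωB97M-V/def2-TZVP//B3LYP-D3(BJ)/def2-SVP lowers the barrier, counted from the minimum at the reactant end of the path, by 1.8 kcal/mol.

Now the barriers themselves. According to the calculation, keeping the structures of the saddle point and of the minima on both sides as B3LYP-D3(BJ)/def2-SVP gave them, the barrier in electronic energy above the minimum at the reactant end of the path in the gas phase is 51.7 kcal/mol at B3LYP-D3(BJ)/def2-SVP, 52.2 kcal/mol at B3LYP/def2-SVP, 52.1 kcal/mol at M06-2X/def2-TZVP and 50.0 kcal/mol at ωB97M-V/def2-TZVP.

How do the two ends of the path compare in energy? At the geometry's own level the calculation gives a reaction energy of 26.7 kcal/mol in electronic energy between the minima at the two ends of the path at B3LYP-D3(BJ)/def2-SVP in the gas phase. With the dispersion term left out it gives a reaction energy of 27.4 kcal/mol in electronic energy between the minima at the two ends of the path at B3LYP/def2-SVP//B3LYP-D3(BJ)/def2-SVP in the gas phase. The next level gives a reaction energy of 22.5 kcal/mol in electronic energy between the minima at the two ends of the path at M06-2X/def2-TZVP//B3LYP-D3(BJ)/def2-SVP in the gas phase. The closing single point gives a reaction energy of 19.9 kcal/mol in electronic energy between the minima at the two ends of the path at ωB97M-V/def2-TZVP//B3LYP-D3(BJ)/def2-SVP in the gas phase.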